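Groups at the reacting atoms come straight off the drawing: `Fc1ccc([N:2]=[N+:9]=[N-:7])cc1.C[C:1]#[C:8]Br>>C[c:1]1[n:7][n:9][n:2](-c2ccc(F)cc2)[c:8]1Br`.

The step drawn here, read from left to right, is a 1,3-dipolar cycloaddition of an azide to an alkyne.

The first molecule is an aryl azide: a chain of N2, N9 and N7 with the aryl group on N2, that group being a benzene ring with fluorine para to the nitrogen. As drawn, N9 has the formal positive charge and N7 the formal negative one. The second molecule is an alkyne with a methyl group on C1 and a bromine on C8. Two bonds form: N2-C8 joins the aryl-bearing nitrogen to the bromine-bearing carbon, and N7-C1 joins the terminal nitrogen to the methyl-bearing carbon. C8-C1, a triple bond in the alkyne, is a ring bond in the product. N2-N9 and N9-N7, double bonds in the azide, are ring bonds there too. The product as drawn has no formal charges, and its aryl group and bromine stand on neighbouring ring atoms.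

A barrier is counted from the separated molecules; the geometries are those optimised in the gas phase, and a solvent model enters by single-point energies on them; one level serves throughout, B3LYP-D3(BJ)/def2-SVP, and the energies are electronic. This step has a barrier of 17.1 kcal/mol in a conductor-like polarizable continuum model of acetonitrile and one of 16.2 kcal/mol in the SMD (solvation model based on density) continuum model of acetonitrile; the shift with the change of model is -0.9 kcal/mol. Across the 465 steps counted in this class, the shift of the barrier has -1.1 kcal/mol as its median and -1.3 kcal/mol to -0.8 kcal/mol as the span of eight in ten; this step is one of the counted; it lies within that span. If a further step of this class is in question, the barrier in the SMD model of acetonitrile is estimated as the one in the conductor-like model of acetonitrile less 1.1 kcal/mol; the margin on that is 0.3 kcal/mol, the span's greatest distance from the median; the margin is as wide as the shift scatters in the class and says nothing of a model's accuracy. With this step's own numbers the rule reads 17.1 kcal/mol less 1.1 kcal/mol, or 16.0 kcal/mol, and the calculation in the SMD model of acetonitrile has 16.2 kcal/mol; the gap, 0.2 kcal/mol, lies inside the margin; with nothing taken off the gap would be 0.9 kcal/mol.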